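`CCC(n1cnc2c(nc[n:6]c21)N)(CC)CC.C[CH2:2][Br:4]`

What barrier and what lengths of N6-C2 and C2-Br4 belong to the step `CCC(n1cnc2c(nc[n:6]c21)N)(CC)CC.C[CH2:2][Br:4]>>C[CH2:2][n+:6]1c2c(c(nc1)N)ncn2C(CC)(CC)CC.[Br-:4]`?

The forecaster reasoned that two neutral molecules giving a cation and a bromide anion would have to pay for charge separation at the saddle point. It expected only the attraction within the nascent ion pair to offset that cost. The forecaster judged N6 a reasonably good nucleophile. It argued that the amino group and the fused five-membered ring should help spread the positive charge. It reasoned that a large substrate should stabilise the charged transition state better than a small amine would. Two further costs were expected. The forecaster reasoned that the extra methyl group of the ethyl electrophile would impede backside attack. It expected the ethyl arms of the tertiary alkyl group near N6 to cost some further energy. The forecaster concluded that these factors should fix one value for the barrier. It expected C2-Br4 to be clearly stretched at the transition state. It expected N6-C2 to be somewhat long there on account of those ethyl arms. It reasoned that N6-C2 should be clearly short of a van der Waals contact.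

Now the calculation. The step is a displacement of halide from an alkyl halide by the ring nitrogen of a pyridine-type ring. In the reactants N6 is a ring nitrogen with no bond to C2, and C2 carries Br4. In the products N6 bears the ethyl group and a formal positive charge, and bromide stands alone. N6-C2 forms and C2-Br4 breaks.

A neural network potential named OrbMol v2 gave both energies and geometries. Gas-phase electronic energy is meant, measured from the isolated molecules, unless noted. The calculation arrives at a barrier of 34.3 kcal/mol. The blind guess of 27.0 kcal/mol for the barrier was 7.3 kcal/mol too low. A single initial conformer underlies the barrier.

The next question is how far each bond has changed at the saddle point. GFN2-xTB gave both the charges and the Wiberg bond orders. The optimised structure has N6-C2 with a bond order of 0.40 at the transition state and C2-Br4 with a bond order of 0.46.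

The lengths come next. The bond that breaks shows a C2-Br4 separation of 1.96 Å at the path's start, against C2-Br4 at 2.58 Å at the transition state. The guess of 2.55 Å for C2-Br4 came out 0.03 Å too short. The bond that forms shows N6-C2 at 1.49 Å in the path's last minimum, against N6-C2 at 1.93 Å in the transition structure. The guess of 2.03 Å for N6-C2 ended up 0.10 Å too long. The potential approximates ωB97M-V/def2-TZVPD.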